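Exam question: describe how the step `CC[CH:8]=[N+:9]=[N-:6].CCS[CH:2]=[CH2:1]>>CCS[C@H:2]1[N:6]=[N:9][C@@H:8](CC)[CH2:1]1` runs along its path, where its transition state lies and how high its barrier stands.

Answer: the bonds change in a ring of five reacting atoms, C8, N9, N6, C2 and C1. Three of them come from the diazo compound `CC[CH:8]=[N+:9]=[N-:6]`: C8 carries the ethyl group and one hydrogen, N9 is the central nitrogen with the formal positive charge, and N6 is the terminal nitrogen with the formal negative charge. The other two come from `[CH2:1]=[CH:2]SCC`: C2 carries the sulfur of the ethylthio group and one hydrogen, and C1 is the methylene end of the double bond. C8 and N6 are the two ends of the diazo unit, and C1 and C2 are the two ends of the double bond.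

As drawn, from left to right, this step is a 1,3-dipolar cycloaddition of a diazo compound to an alkene.

Each end of the diazo unit meets one end of the double bond, C8 at C1 and N6 at C2. Two bonds form, C8-C1 and N6-C2, and they close a ring of five atoms with the ethyl group on C8 and the ethylthio group on C2. C8-N9 drops to a single bond. C1-C2 drops to a single bond. N9-N6 is drawn double on both sides of the arrow. C2 and C8 are the two stereocentres of the drawn product.

Unless something else is named, barriers are counted from the complex of the two partners and given in electronic energy, in the gas phase, at B3LYP-D3(BJ)/def2-SVP. The charges are IAO charges and the bond orders are of Wiberg's kind, in the IAO basis.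

Where on the path does the transition state lie? 37% of the stretch of the path in which the bonds change lies before the transition state. How far have the bond changes come there? Judged by how far the bond changes have come at the transition state, 33% on average (under 40% early, over 60% late), the transition state is early; the per cent of the stretch says where it lies on the way, which is another measure. How far apart do C8 and C1, and N6 and C2, stand at the saddle point? 37% of the way along the stretch of the path in which the bonds change, the electronic energy at B3LYP-D3(BJ)/def2-SVP in the gas phase lies 14.6 kcal/mol above the complex of the two partners; C8-C1 measures 2.18 Å (bond order 0.37), N6-C2 measures 2.40 Å (0.26).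

How high is the barrier? The calculation gives a barrier that comes to 14.6 kcal/mol in electronic energy above the complex of the two partners at B3LYP-D3(BJ)/def2-SVP in the gas phase. Right beside it stands a barrier that comes to 16.6 kcal/mol in electronic energy above the complex of the two partners at ωB97M-V/def2-TZVP//B3LYP-D3(BJ)/def2-SVP in the gas phase. The path runs in one stage.

How far apart do C8 and C1, and N6 and C2, stand towards the close of the stretch? 97% of the way along the stretch of the path in which the bonds change, the electronic energy at B3LYP-D3(BJ)/def2-SVP in the gas phase lies 21.8 kcal/mol below the complex of the two partners; C8-C1 measures 1.56 Å (bond order 0.96), N6-C2 measures 1.69 Å (0.86). The path goes on beyond the point at 97% of that stretch: the energy there is still 7.5 kcal/mol above the minimum at the product end of the path. The step comes with a -29.3 kcal/mol reaction energy in electronic energy between the minima at the two ends of the path at B3LYP-D3(BJ)/def2-SVP in the gas phase. On the same geometries the more reliable ωB97M-V/def2-TZVP gives this step a reaction energy of -36.9 kcal/mol.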